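`CC[B:3](CC)[CH2:2]/[CH:8]=[CH:9]/c1ccco1>>CC[B:3](CC)[C@H:9](c1ccco1)[CH:8]=[CH2:2]`

`CC[B:3](CC)[CH2:2]/[CH:8]=[CH:9]/OC(F)(F)F>>CC[B:3](CC)[C@@H:9](OC(F)(F)F)[CH:8]=[CH2:2]`

As drawn, from left to right, either reaction is a 1,3-borotropic shift of an allylboron compound.

Same in both: boron B3 carries two ethyl groups, and no bond of those ethyls changes. B3 is also bonded to the methylene carbon C2, which is joined by a single bond to C8, and C8 is joined by a double bond to C9. So each reactant is a triethyl-type borane with one ethyl swapped for an allyl chain, boron at its C2 end.

The bond changes are shared by the 2-furyl member and the trifluoromethoxy member. B3-C9 forms and B3-C2 breaks. C8-C9 drops to a single bond, and C2-C8 rises to a double bond.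

Now the one group that is changed, the substituent on C9. In the 2-furyl member it is a five-membered furan ring, attached through the ring carbon next to the ring oxygen. In the trifluoromethoxy member, C9 carries an oxygen, and that oxygen bears a carbon with three fluorines. In both members the group stands directly on a reacting atom, the carbon that picks up boron.

Products: C9 now holds B3, C8, one hydrogen and the changed group, with its configuration drawn. C8 and C2 make up a terminal vinyl group on C9.

A barrier means, for both members, the height above the reactant at its lowest located minimum; which barrier is the lower is said only for gaps over 1.0 kcal/mol; both kinds of energy rest on the geometries computed at B3LYP-D3(BJ)/def2-SVP, and the harmonic frequencies are computed there too; the level B3LYP-D3(BJ)/def2-SVP and the gas phase apply to every barrier here; a zero-point-corrected energy holds the electronic energy and the zero-point energy of the harmonic vibrations.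

The barriers in electronic energy are 15.2 kcal/mol for the 2-furyl member and 14.5 kcal/mol for the trifluoromethoxy member; the gap, 0.7 kcal/mol, is too close to call.

In the zero-point-corrected energy the barrier is 16.6 kcal/mol for the 2-furyl member and 15.1 kcal/mol for the trifluoromethoxy member; the trifluoromethoxy member's is the lower by 1.5 kcal/mol.

From electronic energy to the zero-point-corrected energy the 2-furyl member's barrier moves by +1.4 kcal/mol and the trifluoromethoxy member's by +0.6 kcal/mol; the gap, the trifluoromethoxy member's barrier less the 2-furyl member's, goes from -0.7 kcal/mol to -1.5 kcal/mol: a move of 0.8 kcal/mol.

Across 130 counted pairs of 95 reactions in this class, 0.5 kcal/mol is the median size of a barrier's move and 0.3 kcal/mol that of a gap's; eight of ten gaps move by 0.6 kcal/mol or less; of the 88 pairs with a called gap in electronic energy the order is the same in the zero-point-corrected energy for 72, the other way round for none and too close to call for 16; the class's count takes in this pair too.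

As for a further pair of this class, the gap in electronic energy stands for the gap in the zero-point-corrected energy, give or take 0.6 kcal/mol in eight cases of ten; the barriers themselves move somewhat further: 0.5 kcal/mol in the median against 0.3 kcal/mol, less than twice as far; these numbers leave aside how near the harmonic treatment comes to the truth.

Here the gap moves by 0.8 kcal/mol, which is beyond the allowance of 0.6 kcal/mol; the order of the two is too close to call in electronic energy and called in the zero-point-corrected energy, with the trifluoromethoxy member the lower.

How often such an estimate holds was counted on some computed cases of the class; for further cases it may hold less often.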